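Let us start with what the forecaster had on the board and what it lacked. It had the two drawn molecules, the product, the list of bonds that change, and the method; it had no energy, no length and no bond order from the calculation. To fix names, partner A is `[H]/[N:8]=[CH:9]\C`, which bears N8 and C9, and partner B is `[H]/[N:2]=[CH:7]/[CH:5]=[N:4]/C`, which bears N2, N4, C5 and C7. The labelled reaction is `[H]/[N:8]=[CH:9]\C.[H]/[N:2]=[CH:7]/[CH:5]=[N:4]/C>>C[N:4]1[CH:9](C)[NH:8][NH:2][CH:7]=[CH:5]1`.

What can we all read off the drawing? Partner B offers a chain of four atoms, N2, C7, C5 and N4, with a double bond at each end. Partner A offers the double bond between N8 and C9. Two bonds form, C9-N4 and N8-N2, and a six-membered ring closes with N8 and N2 as neighbours. In the product C5-C7 rises to a double bond, and each of the three carbon-nitrogen double bonds is drawn single. N4 carries a methyl group, C9 carries another, and N8 and N2 each carry a hydrogen.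

Now the forecast itself. The forecaster reasoned that N4 should be the more nucleophilic end of the chain, and that C9 should be the electrophilic end of the imine. It expected that pairing to give a short contact between C9 and N4 at the saddle point. For the other contact the forecaster argued that two nitrogens with lone pairs would repel each other, and that a nitrogen-nitrogen bond should be weak. It expected N8-N2 to be the longer of the two contacts. On the energy the forecaster reasoned that three carbon-nitrogen pi bonds would be given up for little return in sigma bonding, and that the nitrogen-nitrogen bond would cost extra. With no charge, no acid and no polarising group to help, it expected a climb of a size that goes with that. With the bonding pictured as roughly midway overall, the forecaster guessed a central transition state.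

We turn to the optimised saddle point, where the reacting atoms form a ring of six, and we take the carbon-nitrogen contact as our opening question. The computed geometry has C9-N4 at 2.07 Å at the transition state. On this length, the forecast of 2.05 Å for C9-N4 was 0.02 Å too short, which counts as a hit. The nitrogen-nitrogen contact comes next, and the same structure shows N8-N2 at 1.83 Å. The forecast of 2.45 Å for N8-N2 was 0.62 Å too long.

How far has the bonding come at that point? A word on convention: bond orders are Wiberg bond orders in the IAO basis, at B3LYP-D3(BJ)/def2-SVP. By that measure C9-N4 has covered 41% of the way to its product bond order at the transition state, and N8-N2 has covered 53% of the way to its product bond order. Across the pair, on average the two forming bonds stand at 47% of their change in bond order. As to where the saddle point sits on the path, the blind forecast that the transition state would be central holds: the transition state is central.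

What remains is the height. Our convention for energies: unless something else is named, an energy here is an electronic energy at ωB97M-V/def2-TZVP on geometries from B3LYP-D3(BJ)/def2-SVP in the gas phase, and a barrier is counted from the complex of the two partners. The calculation arrives at a barrier in electronic energy above the complex of the two partners at ωB97M-V/def2-TZVP//B3LYP-D3(BJ)/def2-SVP in the gas phase that comes to 39.5 kcal/mol. For the climb, then, the blind forecast of 33.0 kcal/mol for the barrier in electronic energy above the complex of the two partners at ωB97M-V/def2-TZVP//B3LYP-D3(BJ)/def2-SVP in the gas phase was 6.5 kcal/mol too low.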